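What do the drawn structures alone tell us? In `N/[CH:4]=[CH:5]/[CH:2]=[C:3]=O` an amino group sits on C4, and C4 is joined by a double bond to C5. C5 is linked by a single bond to C2, and C2 carries a double bond to C3, the carbon that also bears the doubly bonded oxygen. The chain of four labelled carbons is open. In `N[C@@H:4]1[C@H:2]2[C:3](=O)[C@H:5]21` the amino group is still on C4 and the oxygen still on C3, yet every labelled carbon now belongs to a ring.

Which bonds have to change for that? C4-C2 forms and C5-C3 forms. C4-C5 drops to a single bond, and C2-C3 drops to a single bond. At the saddle point the reacting atoms form a ring of four atoms.

A sceptic then asks what a barrier for this step is worth as a number. Where do the geometries come from? The saddle point and the minima on both sides of it were optimised at B3LYP-D3(BJ)/def2-SVP; each other level is a single point on those geometries. How much does the barrier move when the level changes, and in which direction?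

An energy needs its convention stated beforehand: what follows is electronic energy at B3LYP-D3(BJ)/def2-SVP in the gas phase wherever nothing else is named, with each barrier counted from the minimum at the reactant end of the path.

What does the dispersion term contribute? The calculation gives a plain answer: at B3LYP-D3(BJ)/def2-SVP, in electronic energy, the D3(BJ) dispersion term moves the barrier, counted from the minimum at the reactant end of the path, by 0.2 kcal/mol, which counts as about the same. What happens on going to the other named level? Here the calculation finds that in electronic energy in the gas phase, the change from B3LYP-D3(BJ)/def2-SVP to M06-2X/def2-TZVP//B3LYP-D3(BJ)/def2-SVP lowers the barrier, counted from the minimum at the reactant end of the path, by 1.4 kcal/mol.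

With the shifts known, how high is the barrier itself at each level? The calculation finds that on the geometries optimised at B3LYP-D3(BJ)/def2-SVP, the saddle point's and those of the minima on both sides, the barrier in electronic energy above the minimum at the reactant end of the path in the gas phase comes to 48.0 kcal/mol at B3LYP-D3(BJ)/def2-SVP, 48.2 kcal/mol at B3LYP/def2-SVP and 46.6 kcal/mol at M06-2X/def2-TZVP.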